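In `C[CH:1]=[N+:2]=[N-:9].C[C:4](C)=[N:6]CC#N>>C[C@@H:1]1[N:2]=[N:9][N:6](CC#N)[C:4]1(C)C`, two new bonds have to be made, C1-C4 and N9-N6, and nothing breaks outright: C1-N2 drops to a single bond and C4-N6 drops to a single bond. As drawn, from left to right, this step is a 1,3-dipolar cycloaddition of a diazo compound to an imine.

What are you starting from? On the left stands `C[CH:1]=[N+:2]=[N-:9]`, diazoethane. Its carbon C1 carries a methyl group and one hydrogen and is double-bonded to N2. N2 bears the formal positive charge, and the terminal nitrogen N9 bears the formal negative charge. You will see N2-N9 drawn as a double bond on both sides of the arrow. The partner, `C[C:4](C)=[N:6]CC#N`, is an imine. Its carbon C4 carries two methyl groups and is double-bonded to N6, and N6 carries a cyanomethyl group, a methylene joined to a cyano group.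

Which ends meet? The diazo carbon C1 meets the imine carbon C4, and the terminal nitrogen N9 meets the imine nitrogen N6: carbon to carbon, nitrogen to nitrogen.

And what is new in `C[C@@H:1]1[N:2]=[N:9][N:6](CC#N)[C:4]1(C)C`? A five-membered ring runs through C1, N2, N9, N6 and C4, with three nitrogens in a row. C1 now bears its methyl group, its hydrogen, N2 and C4, and it is a stereocentre, drawn with one configuration. C4 bears two methyl groups, C1 and N6. N6 bears the cyanomethyl group, N9 and C4. The formal charges on N2 and N9 are gone from the drawing.

The geometries come from B3LYP-D3(BJ)/def2-SVP; the barriers, electronic energies in the gas phase, count from the separated molecules. This step's barrier reads 12.2 kcal/mol at B3LYP-D3(BJ)/def2-SVP and 15.9 kcal/mol at B3LYP-D3(BJ)/def2-TZVP, a move by +3.7 kcal/mol. The class's own record, 46 steps computed alike: a median move of +3.2 kcal/mol, eight of ten from +2.3 kcal/mol to +4.9 kcal/mol: this step lies inside that span. What to allow for on a next step of this class computed alike: 1.7 kcal/mol around the barrier at B3LYP-D3(BJ)/def2-SVP with the class's median added, as in eight of ten or more of these steps. For this step too the sum came within the allowance: 15.4 kcal/mol, 0.5 kcal/mol from its barrier at B3LYP-D3(BJ)/def2-TZVP; with nothing added the two barriers lie 3.7 kcal/mol apart; this step is itself among the 46 steps counted.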